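The forecaster saw the two drawn reactants, the drawn product, the bonds that change, and the shape asked for; it saw no energy, no length and no bond order. The whole step reads `N#C[c:1]1[cH:8][cH:4]o[cH:3]1.COC(=O)[CH:6]=[CH2:5]>>COC(=O)[C@H:6]1[C@H:4]2O[C@H:3]([C:1](C#N)=[CH:8]2)[CH2:5]1`. To fix the names, partner A is `N#C[c:1]1[cH:8][cH:4]o[cH:3]1`, which bears C1, C3, C4 and C8, and partner B is `[CH2:5]=[CH:6]C(=O)OC`, which bears C5 and C6. In partner A the ring of five atoms holds one oxygen, with C3 and C4 on either side of it, and the cyano group stands on C1, next to C3. In partner B the ester group stands on C6, and C5 is the methylene end. As drawn, two carbon-carbon bonds form: C4-C6 forms and C3-C5 forms. Inside the old ring, C4-C8 drops to a single bond, C1-C3 drops to a single bond, and C8-C1 rises to a double bond; in partner B, C5-C6 drops to a single bond. At the saddle point the reacting atoms form a ring of six atoms, in the exo arrangement, with the ester carbonyl group s-cis to the C5-C6 double bond.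

The forecaster reasoned that partner A would be a reluctant four-carbon component, since the cycloaddition should cost the ring its special stabilisation. It reasoned further that the cyano group would draw electron density out of the ring. The ester group was expected to help partner B accept electrons, but the forecaster judged that an acceptor group on both partners would keep the barrier from being an easy one. On the lengths, the forecaster argued that C5 should be the more electrophilic and more open end of partner B, and it mistook C3 for the more exposed end of partner A, which is in fact C4, the end farther from the cyano group. It therefore expected C3-C5 to be the shorter of the two new bonds and C4-C6 the longer. The forecaster thought that the loss of ring stabilisation would be set against the gain of two single bonds, so that the transition state should lie midway along the path.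

Geometry is the natural place to begin. The optimised saddle point has C4-C6 at 2.39 Å at the transition state. For this bond, the forecast of 2.42 Å for C4-C6 is 0.03 Å longer than the calculated value and counts as a hit. The other new bond appears as C3-C5 at 1.93 Å. The forecast of 2.18 Å for C3-C5 is 0.25 Å longer than the calculated value.

The next question is how far each bond has come, and a convention is needed for it: by bond order is meant the Wiberg bond order in the IAO basis, by charge the IAO charge, at B3LYP-D3(BJ)/def2-SVP. By that count C4-C6 has made 30% of its change in bond order at the transition state, while C3-C5 has made 57% of its change in bond order. Over the pair, the two forming bonds have made 43% of their change in bond order on average. On the position of the saddle point along the path, the blind forecast that the transition state would be central holds: the transition state is central.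

What the approach costs each molecule can be asked next, and here energies enter; unless something else is named, an energy here is an electronic energy at ωB97M-V/def2-TZVP on geometries from B3LYP-D3(BJ)/def2-SVP in the gas phase, and a barrier is counted from the separated molecules. The decomposition at the saddle point shows that the electronic distortion energy of partner A at B3LYP-D3(BJ)/def2-SVP in the gas phase, 20.5 kcal/mol, is larger than that of partner B, 11.9 kcal/mol. Against these costs stands an electronic interaction energy of -17.7 kcal/mol between the two distorted partners at the transition state at B3LYP-D3(BJ)/def2-SVP in the gas phase.

How high, then, is the climb? The answer depends on the functional: with the saddle point and the minima on both sides kept as optimised at B3LYP-D3(BJ)/def2-SVP, the barrier in electronic energy above the separated molecules in the gas phase comes to 14.8 kcal/mol at B3LYP-D3(BJ)/def2-SVP, 13.9 kcal/mol at B3LYP-D3(BJ)/6-31G(d), 19.0 kcal/mol at M06-2X/def2-TZVP, 11.1 kcal/mol at PBE0-D3(BJ)/def2-SVP and 19.3 kcal/mol at ωB97M-V/def2-TZVP. The product side is reached with a -14.5 kcal/mol reaction energy in electronic energy between the separate, relaxed molecules of the two sides at ωB97M-V/def2-TZVP//B3LYP-D3(BJ)/def2-SVP in the gas phase. At the reference level the calculation arrives at a 19.3 kcal/mol barrier in electronic energy above the separated molecules at ωB97M-V/def2-TZVP//B3LYP-D3(BJ)/def2-SVP in the gas phase. Regarding that height, the blind forecast of 25.0 kcal/mol for the barrier in electronic energy above the separated molecules at ωB97M-V/def2-TZVP//B3LYP-D3(BJ)/def2-SVP in the gas phase lies 5.7 kcal/mol over the calculated value.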